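Bonds first. In `Fc1c(F)c(F)c([N:3]=[N+:1]=[N-:2])c(F)c1F.CO[C:7](C)=[CH2:6]>>CO[C@@:7]1(C)[N:3](c2c(F)c(F)c(F)c(F)c2F)[N:1]=[N:2][CH2:6]1` I have to make two new bonds, N3-C7 and N2-C6. As drawn, no bond has to break. N3-N1 drops to a single bond, and C7-C6 drops to a single bond. The product is a ring of five atoms: N3, N1, N2, C6 and C7.

Now I sort out who carries what. C7 holds the methoxy group and a methyl group. C6 is the methylene end of `C=C(C)OC`. That partner stays the same throughout. N3 holds the aryl ring, and the aryl ring is the one thing I vary. One member is pentafluorophenyl, drawn as `[N-:2]=[N+:1]=[N:3]c1c(F)c(F)c(F)c(F)c1F`. The other is 4-chlorophenyl, drawn as `[N-:2]=[N+:1]=[N:3]c1ccc(Cl)cc1`. So the change sits directly on N3, an atom that gains a new bond. N2 is the other terminal nitrogen of the azide, and it carries no group at all.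

I have three questions. What does the swap do to the barrier? What happens at N3-C7, the new bond on the substituted nitrogen? And what happens at N2-C6, at the other end of the azide?

Energies come in here. Unless the sentence names something else, read every energy as electronic energy at ωB97M-V/def2-TZVP on geometries from B3LYP-D3(BJ)/def2-SVP in the gas phase and every barrier as measured from the separated molecules. On the computed surface, going from the 4-chlorophenyl member to the pentafluorophenyl member lowers the barrier in electronic energy above the separated molecules at ωB97M-V/def2-TZVP//B3LYP-D3(BJ)/def2-SVP in the gas phase by 2.8 kcal/mol, from 19.5 kcal/mol to 16.7 kcal/mol.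

I turn to the saddle points and take one bond at a time. The bond to look at now is N3-C7. N3-C7 at the transition state of the 4-chlorophenyl member, 2.31 Å, is shorter than that bond at the transition state of the pentafluorophenyl member, 2.35 Å.

Next I set the two new bonds against each other inside each structure. N3-C7 at the transition state of the pentafluorophenyl member, 2.35 Å, is longer than N2-C6, 2.04 Å. N3-C7 at the transition state of the 4-chlorophenyl member, 2.31 Å, is longer than N2-C6, 2.04 Å.

I also want to know how far each bond has come. Here, bond orders are Wiberg bond orders in the IAO basis, at B3LYP-D3(BJ)/def2-SVP. Side by side, the two members are about the same in the N2-C6 distance, the share of its change in bond order that N3-C7 has made and the share of its change in bond order that N2-C6 has made, all at the transition state.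

Which of the two new bonds has come further in each member? At the transition state of the pentafluorophenyl member, N2-C6 is further along than N3-C7. At the transition state of the 4-chlorophenyl member, N2-C6 is further along than N3-C7.

Where on the path do these saddle points stand? The transition state is early in both members.

Then I go to the end of the step, with the ring closed. There, the reaction energy in electronic energy between the separate, relaxed molecules of the two sides at ωB97M-V/def2-TZVP//B3LYP-D3(BJ)/def2-SVP in the gas phase for the 4-chlorophenyl member, -30.4 kcal/mol, and that for the pentafluorophenyl member, -29.8 kcal/mol, are about the same.

One final look at the two barriers, now from the energies of the geometry calculation itself: the barrier in electronic energy above the separated molecules at B3LYP-D3(BJ)/def2-SVP in the gas phase for the 4-chlorophenyl member, 12.0 kcal/mol, is higher than that for the pentafluorophenyl member, 9.2 kcal/mol.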